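`CC(C)/[CH:1]=[S+:2]/[O-:9].CC(C)(C)[C:6]#[CH:8]>>CC(C)[C@H:1]1[S:2][O:9][CH:8]=[C:6]1C(C)(C)C`

`CC(C)/[CH:1]=[S+:2]/[O-:9].O=[N+]([O-])c1cccc([C:6]#[CH:8])c1>>CC(C)[C@@H:1]1[S:2][O:9][CH:8]=[C:6]1c1cccc([N+](=O)[O-])c1`

Each of the two reactions drawn here, read from left to right, is a 1,3-dipolar cycloaddition of a sulfine (a thiocarbonyl oxide) to an alkyne.

Same in both: the sulfine, drawn with C1 double-bonded to S2 and O9 bonded to S2. C1 carries one hydrogen and an isopropyl group; S2 has the formal positive charge, O9 the formal negative one. The other molecule is a terminal alkyne in each case, with the triple bond C6-C8, a hydrogen on C8 and the varied group on C6.

Bond changes, once for both: C1-C6 forms and O9-C8 forms. No bond breaks outright in the drawing. C1-S2 drops to a single bond, and C6-C8 ends up as a double bond.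

The one difference is the group on C6, an atom that gains a bond. In the tert-butyl member, C6 is bonded to a quaternary carbon bearing three methyl groups. In the 3-nitrophenyl member, C6 is bonded to a carbon of a benzene ring, and the nitro group stands two ring bonds away from that carbon, well off the reacting atoms.

Products: each is a neutral ring of five atoms, running C1, S2, O9, C8, C6 and back to C1. C1 is now a stereocentre, bearing hydrogen, the isopropyl group, S2 and C6. C8 keeps its hydrogen, and C6 keeps the varied group.

One set of geometries, from B3LYP-D3(BJ)/def2-SVP, serves both kinds of energy, and the harmonic frequencies come from there too; two barriers that lie 1.0 kcal/mol or less apart count as too close to call; the numbers compared are barriers at B3LYP-D3(BJ)/def2-SVP in the gas phase; the zero of both barriers is the separated molecules; 298.15 K and 1 atm, ideal gas, are the conditions of the free energies; from two separated molecules a barrier in free energy also counts the free motion that is lost when the two move as one at the saddle point, which the electronic energy leaves out.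

In electronic energy the calculation gives 14.9 kcal/mol for the tert-butyl member and 8.9 kcal/mol for the 3-nitrophenyl member, a gap of 6.0 kcal/mol with the 3-nitrophenyl member as the lower.

In free energy, the tert-butyl member has a barrier of 28.8 kcal/mol and the 3-nitrophenyl member one of 22.4 kcal/mol; between the two lies a gap of 6.4 kcal/mol, the 3-nitrophenyl member being the lower.

From electronic energy to free energy the tert-butyl member's barrier moves by +13.9 kcal/mol and the 3-nitrophenyl member's by +13.5 kcal/mol: the gap (the 3-nitrophenyl member's barrier less the tert-butyl member's) goes from -6.0 kcal/mol to -6.4 kcal/mol and so moves by 0.4 kcal/mol.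

For the 562 pairs counted in this class, which 457 reactions make up, by size, the median move is 13.5 kcal/mol for a barrier and 0.4 kcal/mol for a gap, and eight gaps of ten move by 0.7 kcal/mol or less; of the 276 pairs whose gap is called in electronic energy, the order is kept in free energy by 221, turned round by none and too close to call for 55; the count holds this pair too.

Should a further pair of this class come up, take the gap in electronic energy as the estimate of the gap in free energy, usually to within 0.7 kcal/mol; a barrier by itself moves by 13.5 kcal/mol in the median, at least twice as far as a gap (0.4 kcal/mol); how true the harmonic treatment is lies outside these numbers.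

Here the gap moves by 0.4 kcal/mol and so lies within the 0.7 kcal/mol that eight of ten keep; the pair's order holds: the 3-nitrophenyl member has the lower barrier in electronic energy and in free energy.

How often such an estimate holds was counted on some computed cases of the class; for further cases it may hold less often.

A basis as small as def2-SVP describes oxidised sulfur poorly. The electronic barriers are better taken from ωB97M-V/def2-TZVP, which on the same geometries gives 25.9 kcal/mol for the tert-butyl member and 20.6 kcal/mol for the 3-nitrophenyl member.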